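`Fc1c(F)c(F)c(C[C:2]#[CH:1])c(F)c1F.C[BH:4]C`

Which bonds have to be made and which broken among C1-B4, C2-H4 and B4-H4 in `Fc1c(F)c(F)c(C[C:2]#[CH:1])c(F)c1F.C[BH:4]C>>C[B:4](C)/[CH:1]=[CH:2]/Cc1c(F)c(F)c(F)c(F)c1F`, and what stands at the reacting atoms on each side? The step drawn here, read from left to right, is a hydroboration of an alkyne by a free monomeric borane, boron and hydrogen adding to one side over four centres.

C1-B4 and C2-H4 are the new bonds on the product side, and B4-H4 is gone from it. H4 passes from B4 to C2, and B4 takes C1 as its new partner.

On the left, `[CH:1]#[C:2]Cc1c(F)c(F)c(F)c(F)c1F` is an alkyne whose triple bond lies at the end of its chain. C1 is the end carbon and carries one hydrogen. C2 carries a methylene group, whose carbon links the chain to a ring. That ring is a six-membered ring of carbon atoms: five of them each bear a fluorine atom, and the sixth bears the methylene group. The second molecule, `C[BH:4]C`, is dimethylborane, drawn as one boron atom with no charge. B4 carries two methyl groups and H4.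

On the right stands one molecule, `C[B:4](C)/[CH:1]=[CH:2]/Cc1c(F)c(F)c(F)c(F)c1F`, which holds all the atoms of both molecules on the left. The link between C1 and C2 is drawn triple on the left and double on the right. In the product, C1 carries B4 and one hydrogen, and C2 carries the former H4 and the methylene group. B4 carries two methyl groups and C1. The double bond is drawn with B4 and the methylene carbon on opposite sides, which places B4 and H4 on the same side.

The geometries come from B3LYP-D3(BJ)/def2-SVP and stay the same at both levels; each reaction energy is taken between the separate, relaxed molecules of the two sides; all energies are electronic energies in the gas phase. The reaction energy of this step is -50.9 kcal/mol at M06-2X/def2-TZVP, -52.9 kcal/mol at ωB97M-V/def2-TZVP; the shift is -2.0 kcal/mol. Within the class, over 155 counted steps, the same change of level shifts the reaction energy by -1.9 kcal/mol in the median, by -2.3 kcal/mol to -1.5 kcal/mol in eight of ten; this step, one of those counted, lies inside that span. Given a further step of the class, the estimate of the reaction energy at ωB97M-V/def2-TZVP is the value at M06-2X/def2-TZVP less 1.9 kcal/mol, give or take 0.4 kcal/mol, as far as that span reaches from the median; that margin is on the change of level alone. This step by the rule: -50.9 kcal/mol less 1.9 kcal/mol comes to -52.8 kcal/mol, where ωB97M-V/def2-TZVP gives -52.9 kcal/mol, a gap of 0.1 kcal/mol, inside the margin; without the median shift the two values lie 2.0 kcal/mol apart.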